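Notes to self on the cycloaddition of `[CH:9]#[N+:4][NH-:7]` with `[CH2:6]=[C:8](CC)C(=O)OC`. Start with what sits where. In the three-atom partner, C9 carries one hydrogen and is joined to N4, which bears the formal positive charge; N7 carries one hydrogen and the formal negative charge. In the alkene, C8 holds both the ethyl group and the methyl ester group, while C6 is a plain methylene end. The new bonds are C9-C8 and N7-C6, and they close the ring drawn in `CC[C@@:8]1(C(=O)OC)[CH:9]=[N:4][NH:7][CH2:6]1`. In that product C8 has four carbon neighbours, and C6 is joined to N7.

The forecaster reasoned that the three-atom partner is a reactive, unstable species, so that the barrier should stay small. It reasoned further that putting C9 on the doubly substituted C8 would be the less comfortable orientation and would push the barrier up. The forecaster thought that the ester group, in the s-cis arrangement, would come near the incoming C9 and add to the cost. For the reaction energy, the forecaster argued that trading two pi bonds for two sigma bonds should release a great deal of energy. It expected the lost conjugation of ester and double bond, and the quaternary ring carbon, to trim that gain.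

Now the convention: unless something else is named, an energy here is an electronic energy at ωB97M-V/def2-TZVP on geometries from B3LYP-D3(BJ)/def2-SVP in the gas phase, and a barrier is counted from the separated molecules. For the saddle point, whose reacting atoms form a ring of five, the calculation finds a barrier of 5.5 kcal/mol in electronic energy above the separated molecules at ωB97M-V/def2-TZVP//B3LYP-D3(BJ)/def2-SVP in the gas phase. On the height of that climb, the blind forecast of 13.0 kcal/mol for the barrier in electronic energy above the separated molecules at ωB97M-V/def2-TZVP//B3LYP-D3(BJ)/def2-SVP in the gas phase was 7.5 kcal/mol too high. The two sides of the step are linked by a reaction energy in electronic energy between the separate, relaxed molecules of the two sides at ωB97M-V/def2-TZVP//B3LYP-D3(BJ)/def2-SVP in the gas phase that comes to -65.9 kcal/mol. The blind forecast of -48.0 kcal/mol for the reaction energy in electronic energy between the separate, relaxed molecules of the two sides at ωB97M-V/def2-TZVP//B3LYP-D3(BJ)/def2-SVP in the gas phase was 17.9 kcal/mol too high.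

Which zero is meant? The two partners can also form a complex, and from that starting point the same saddle point stands at a barrier of 11.4 kcal/mol in electronic energy above the complex of the two partners at ωB97M-V/def2-TZVP//B3LYP-D3(BJ)/def2-SVP in the gas phase. At the level of the geometries themselves, counted from the complex of the two partners the barrier in electronic energy at B3LYP-D3(BJ)/def2-SVP in the gas phase is 8.3 kcal/mol higher than counted from the separated molecules. One caution: in a basis of this size each partner borrows the other's basis functions once the two are close, which lowers the complex and the transition state by a few kcal/mol against the separated molecules (basis-set superposition).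

Next, the same geometries with other methods: on the geometries optimised at B3LYP-D3(BJ)/def2-SVP, the saddle point's and those of the minima on both sides, the barrier in electronic energy above the separated molecules in the gas phase comes to 2.2 kcal/mol at B3LYP-D3(BJ)/def2-SVP, 1.3 kcal/mol at B3LYP-D3(BJ)/6-31G(d), 4.5 kcal/mol at M06-2X/6-311+G(d,p), 3.7 kcal/mol at PBE0-D3(BJ)/def2-TZVP and 5.5 kcal/mol at ωB97M-V/def2-TZVP. As shifts against the geometry's own level, set against B3LYP-D3(BJ)/def2-SVP, M06-2X/6-311+G(d,p)//B3LYP-D3(BJ)/def2-SVP raises the barrier, counted from the separated molecules, by 2.3 kcal/mol, both in electronic energy in the gas phase. Likewise, set against B3LYP-D3(BJ)/def2-SVP, PBE0-D3(BJ)/def2-TZVP//B3LYP-D3(BJ)/def2-SVP raises the barrier, counted from the separated molecules, by 1.5 kcal/mol, both in electronic energy in the gas phase. For the other small basis, set against B3LYP-D3(BJ)/def2-SVP, B3LYP-D3(BJ)/6-31G(d)//B3LYP-D3(BJ)/def2-SVP moves the barrier, counted from the separated molecules, by 0.9 kcal/mol, which counts as about the same, both in electronic energy in the gas phase.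

Finally the continuum media. For acetonitrile, going from the gas phase to a conductor-like polarizable continuum model of acetonitrile at B3LYP-D3(BJ)/def2-SVP, in electronic energy, raises the barrier, counted from the separated molecules, by 1.4 kcal/mol, while going from the gas phase to the SMD (solvation model based on density) continuum model of acetonitrile at B3LYP-D3(BJ)/def2-SVP, in electronic energy, moves the barrier, counted from the separated molecules, by 0.5 kcal/mol, which counts as about the same. For toluene, going from the gas phase to a conductor-like polarizable continuum model of toluene at B3LYP-D3(BJ)/def2-SVP, in electronic energy, moves the barrier, counted from the separated molecules, by 0.8 kcal/mol, which counts as about the same, and going from the gas phase to the SMD (solvation model based on density) continuum model of toluene at B3LYP-D3(BJ)/def2-SVP, in electronic energy, moves the barrier, counted from the separated molecules, by 0.1 kcal/mol, which counts as about the same.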